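What really happens when this ylide sheds ethylene, and how high is the climb?

Let us start with the drawing, because it tells you a good deal: `CC[S+:4]([CH2:3][CH3:8])[CH-:1]c1ccccc1Cl>>[CH2:8]=[CH2:3].CC[S:4][CH2:1]c1ccccc1Cl`. S4 carries the formal positive charge and has three carbons on it: an ethyl group that stays put, C3 of a second ethyl group, and C1. C1 carries the formal negative charge and bears an ortho-chlorophenyl ring. C3 is joined to C8, and C8 carries H8. So the atoms in play run in a chain: C1, S4, C3, C8, H8. One bond has to form, H8-C1, and two have to break, H8-C8 and C3-S4, while C8-C3 rises to a double bond. The step drawn here, read from left to right, is an alpha',beta elimination of a free sulfonium ylide over five centres, the ylide carbon taking the beta hydrogen, giving an alkene and a sulfide.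

One convention for all that comes: by bond order is meant the Wiberg bond order in the IAO basis, by charge the IAO charge, at B3LYP-D3(BJ)/def2-SVP.

Now try to reason as you would with only the structures in hand. The forecaster reasoned that C1 would act as an internal base. It expected the charge on C1 to be spread into the ring and onto sulfur, leaving a weak base. The removal of H8 from the unactivated carbon C8 should cost real energy. The forecaster concluded that these costs would set the height of the barrier. For the geometry, the forecaster reasoned that the hydrogen transfer would run ahead of the carbon-sulfur cleavage because the charge growing on C8 would be relieved only once H8 had moved. It expected C3-S4 to be stretched short of complete cleavage. The forming H8-C1 bond should already be close to a normal carbon-hydrogen bond. The forecaster concluded that H8-C1 would be further along than C3-S4.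

Let us go to the saddle point, which has a single imaginary frequency of 576i cm-1. The optimised structure has 1.61 Å for H8-C1 and 1.25 Å for H8-C8 and 2.46 Å for C3-S4 at the transition state. Those breaking bonds start in the reactant from H8-C8 at 1.10 Å at the reactant end of the path and C3-S4 at 1.88 Å.

On the forming bond, the blind forecast of 1.40 Å for H8-C1 at the transition state turned out 0.21 Å too short. The forecast of 2.20 Å for C3-S4 turned out 0.26 Å too short.

How far has each bond come? H8-C1 stands at 31% of its change in bond order; H8-C8 stands at 33% of its change in bond order; C3-S4 stands at 57% of its change in bond order. The blind forecast that H8-C1 would be further along than C3-S4 at the transition state does not hold: at the transition state, H8-C1 is less advanced than C3-S4. For the two bonds to H8, along the path H8-C8 and H8-C1 change together. The C8-C3 bond shows a bond order of 1.32 for C8-C3 at the transition state. Looking at the whole path, the path runs in one stage and the saddle point is central.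

Now for the height of the climb: the level is ωB97M-V/def2-TZVP//B3LYP-D3(BJ)/def2-SVP in the gas phase, the energies are given in electronic energy and a barrier is counted from the minimum at the reactant end of the path, unless something else is named. The calculation gives a barrier that comes to 22.5 kcal/mol in electronic energy above the minimum at the reactant end of the path at ωB97M-V/def2-TZVP//B3LYP-D3(BJ)/def2-SVP in the gas phase. The blind forecast of 27.0 kcal/mol for the barrier in electronic energy above the minimum at the reactant end of the path at ωB97M-V/def2-TZVP//B3LYP-D3(BJ)/def2-SVP in the gas phase turned out 4.5 kcal/mol too high.

And where does the step end? The path closes with a reaction energy of -20.9 kcal/mol in electronic energy between the minima at the two ends of the path at ωB97M-V/def2-TZVP//B3LYP-D3(BJ)/def2-SVP in the gas phase.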